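On seeing `c1c(cc(cc1)F)S(=O)(c1cc2c(c3CC[N:8]([C@](c3o2)(COC)C)CCC[CH2:3][Br:6])cc1)=O>>c1c(S(=O)(=O)c2cc(F)ccc2)ccc2c3CC[N+:8]4([C@](C)(c3oc12)COC)CCC[CH2:3]4.[Br-:6]`, the forecaster reasoned that a neutral molecule would have to become an ion pair. In kind, the step is a displacement of bromide by an amine of the same chain, which closes a ring. The chain on N8 has four carbons and ends in C3, which carries Br6. N8-C3 forms and C3-Br6 breaks. In the product N8 carries a formal positive charge and sits in two rings.

The forecaster reasoned that separating charge in the gas phase would be costly. It thought that only the attraction between the emerging ammonium and the departing bromide would offset that cost. The forecaster pictured a late, strongly polarised transition state with the character of an ion pair. The forecaster judged the closure of a five-membered ring favourable, since only a few chain rotations would be frozen. It expected the tether to prevent a perfectly linear approach at the carbon under attack. The forecaster thought the nitrogen less accessible because it stands next to a fully substituted carbon bearing a methyl and a methoxymethyl group. It argued that alkyl substitution would raise the nucleophilicity of that nitrogen. The forecaster reasoned that an unhindered primary carbon and a good leaving group would both help. The forecaster concluded that poor access to the nitrogen would partly cancel the intramolecular advantage, and that the cost of separating charge would remain in the barrier. For the geometry, the forecaster expected strong stretching of the carbon-bromine bond and a fairly advanced carbon-nitrogen bond.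

Both energies and geometries are those of a neural network potential, OrbMol v2. Barriers start from the path's first minimum, in gas-phase free energy (298 K, 1 atm, low modes treated after Grimme).

The height of this step comes out as a barrier of 28.8 kcal/mol. The blind guess of 23.0 kcal/mol for the barrier was 5.8 kcal/mol too low. Next comes a 10.9 kcal/mol reaction energy, between the path's two minima, with the products still together as an ion pair. One initial conformer stands behind the barrier.

The remaining questions concern the two changing bonds. Bond orders are Wiberg values, computed with GFN2-xTB. The saddle point has a bond order of 0.37 for N8-C3 in the transition structure and a bond order of 0.52 for C3-Br6. For the carbon-bromine bond, the optimised structures give C3-Br6 measuring 1.95 Å in the path's first minimum and C3-Br6 at 2.52 Å at the saddle. The forecast of 2.55 Å for C3-Br6 was 0.03 Å too long. For the carbon-nitrogen bond, the computed geometries have an N8-C3 separation of 1.52 Å at the path's product end and N8-C3 at 1.97 Å at the saddle. The guess of 2.05 Å for N8-C3 turned out 0.08 Å too long. The potential was fitted to ωB97M-V with def2-TZVPD. The reaction energy is uphill only because nothing solvates the ions in the gas phase: in a polar solvent such a ring closure runs downhill, to the ammonium salt.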